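Bonds to make and break, as drawn in `O=[S@:7](c1cccnc1)[O:3][CH2:9][C:8]#[CH:5]>>O=[S@@:7](c1cccnc1)([CH:5]=[C:8]=[CH2:9])=[O:3]`: C5-S7 forms and C9-O3 breaks. As drawn, from left to right, this step is a [2,3] rearrangement of a propargyl sulfinate to an allenyl sulfone. The reactant is an ester of a sulfinic acid. Its sulfur, S7, carries a double-bonded oxygen, a pyridine ring joined through the ring carbon meta to the ring nitrogen, and the single-bonded oxygen O3. O3 links S7 to the methylene carbon C9, and C9 is bonded to C8, the inner carbon of a terminal alkyne whose outer carbon, C5, bears one hydrogen. In the product, S7 is a sulfone sulfur holding two double-bonded oxygens, the pyridine ring and C5. The three carbons now make an allene, with C8 at its centre, C5 bearing one hydrogen and the sulfur, and C9 as a methylene end. O3-S7 rises to a double bond, C8-C9 rises to a double bond, and C5-C8 drops from the triple bond of the reactant to a double bond. S7 is drawn as a stereocentre in the reactant; in the product its two oxygens are alike. At the saddle point the reacting atoms S7, O3, C9, C8 and C5 form a ring of five atoms. All barriers rest on electronic energies from B3LYP-D3(BJ)/def2-SVP; each barrier stands above the reactant at its lowest located minimum; the structures are the gas-phase ones throughout, and a solvent model is laid on them in single-point calculations. In the gas phase this step's barrier is 32.9 kcal/mol; in a conductor-like polarizable continuum model of toluene it is 32.0 kcal/mol: the change of medium shifts the barrier by -0.9 kcal/mol. Looking at all 79 counted steps of this class, a median shift of -1.0 kcal/mol is found, and a span of -1.6 kcal/mol to -0.7 kcal/mol for eight of ten; this step belongs to those counted and lies within that span. If a further step of this class is in question, take 1.0 kcal/mol off its barrier in the gas phase to estimate the one in the conductor-like model of toluene; that estimate has a margin of 0.6 kcal/mol, the farthest that the span runs from its median; such a margin leaves the continuum model's own error aside; at 0.6 kcal/mol the margin is over half of the median's 1.0 kcal/mol: the rule says which way the barrier shifts rather than how far. This step's barrier by the rule is 32.9 kcal/mol less 1.0 kcal/mol, which is 31.9 kcal/mol; the calculation in the conductor-like model of toluene gives 32.0 kcal/mol, and that leaves 0.1 kcal/mol, inside the margin; had nothing been taken off, 0.9 kcal/mol would lie between the two.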